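Let us start with what is drawn on the board. One molecule is `Cl[C:8](=[CH2:3])[CH:2]=[O:1]`: a chain of four reacting atoms that runs O1, C2, C8, C3. O1 is the aldehyde oxygen, C2 the aldehyde carbon, C8 carries the chlorine, and C3 is a terminal methylene end. The other molecule is `C1[CH:5]=[CH:4]1`, a three-membered ring whose double bond joins C4 and C5, with one methylene carbon bridging them. The product is `Cl[C:8]1=[CH:2][O:1][C@H:4]2C[C@H:5]2[CH2:3]1`. C3-C5 forms and O1-C4 forms. C3-C8 drops to a single bond, C2-O1 drops to a single bond, C5-C4 drops to a single bond, and C8-C2 rises to a double bond. The three-membered ring stays, now fused to a new six-membered ring that holds the oxygen.

What would one say from the drawings alone? The forecaster reasoned that the chlorine makes the four-atom chain a better acceptor toward the small ring's double bond. It reasoned that the methylene end is the softest terminus of that chain, so the carbon-carbon bond should run ahead of the carbon-oxygen bond. The forecaster expected both new bonds to be partly made at one saddle point, with no intermediate between them. It thought that the opening of the small ring's double bond would release much energy, and that this should keep the barrier moderate. The forecaster guessed a transition state midway along the bond changes.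

Now we walk the path, and we need our conventions on the board. For the energies, energies are given in electronic energy at B3LYP-D3(BJ)/def2-SVP in the gas phase, unless something else is named, and a barrier is counted from the complex of the two partners. This step's numbers are for its exo transition state, which lies above the endo one. For the bonds, the bond orders are of Wiberg's kind, in the IAO basis.

We look at the two gaps between the molecules, the one at the methylene end and the one at the oxygen end. On the reactant side of the summit, 26% into the stretch of the path in which the bonds change, the electronic energy at B3LYP-D3(BJ)/def2-SVP in the gas phase stands at 12.7 kcal/mol above the complex of the two partners; C3-C5 is 2.25 Å long (bond order 0.24), O1-C4 is 2.37 Å long (0.13).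

How high is the summit itself? The path tops out with a barrier of 13.5 kcal/mol in electronic energy above the complex of the two partners at B3LYP-D3(BJ)/def2-SVP in the gas phase. On the same geometries we also have a barrier of 18.5 kcal/mol in electronic energy above the complex of the two partners at ωB97M-V/def2-TZVP//B3LYP-D3(BJ)/def2-SVP in the gas phase. Regarding the height, the blind forecast of 19.0 kcal/mol for the barrier in electronic energy above the complex of the two partners at B3LYP-D3(BJ)/def2-SVP in the gas phase was 5.5 kcal/mol too high.

Where does that summit sit among the bond changes? The blind forecast that the transition state would be central does not hold: judged by how far the bond changes have come, the transition state is early.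

Next we go beyond the summit and look at the same two contacts again, carbon end and oxygen end side by side. There, 74% into the stretch of the path in which the bonds change, the electronic energy at B3LYP-D3(BJ)/def2-SVP in the gas phase stands at 11.3 kcal/mol below the complex of the two partners; C3-C5 is 1.62 Å long (bond order 0.92), O1-C4 is 1.93 Å long (0.65).

Is there any resting place on the way between these points? As to the form of the path, the blind forecast that the path would run in one stage holds: the path has a single stage.

That leaves the sequence of the two new bonds, and here the forecast that C3-C5 would change before O1-C4 along the path holds: along the path O1-C4 lags behind C3-C5.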